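How high is the barrier in `C(O)[C@@H]1[C@@H](O)[C@H]([C@H:3]([c:2]2c(OC)ccc(C#Cc3ccccc3)c2)O1)O.C1([N:9]([O:1])C(c2c1cccc2)=O)=O>>O1[C:3]([c:2]2cc(ccc2OC)C#Cc2ccccc2)[C@H](O)[C@H](O)[C@H]1CO.c1cccc2C([N:9]([OH:1])C(=O)c12)=O`, and how long are the two bonds to H3 at the transition state?

On seeing the structures, the forecaster thought that C3 would be an unusually good donor of its hydrogen. The forecaster was shown the drawings, the changing bonds, the method and what was asked, but no number. It expected the radical at C3 to be benzylic through C2 and to sit next to the ring oxygen, whose lone pair could stabilise it. The forecaster reasoned that the ortho methoxy group should make the arene electron-rich, and that this would favour some charge flow toward the oxyl oxygen at the transition state. The forecaster judged that the new H3-O1 bond should be fairly strong, and that the C3-H3 bond would be weakened by both neighbours of C3.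

The forecaster thought that full benzylic overlap would need the C3-H3 bond to line up with the pi system of the arene, and that the ortho methoxy group and the sugar ring might work against this. It expected the sugar hydroxyl groups to bind to the oxyl or carbonyl oxygens in the reactants, and it reasoned that losing part of that binding at the transition state should raise the barrier. From these opposing points the forecaster inferred one value for the barrier.

For the geometry, the forecaster pictured a nearly symmetric transition state that would be a little early. It reasoned that the smaller radius of oxygen should offset that slight earliness, and it expected H3 to sit close to the centre between C3 and O1. From this the forecaster inferred a length for C3-H3 and a length for H3-O1.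

Now let us go through the calculation patiently, one item at a time.

The drawing shows a hydrogen atom transfer to the phthalimide N-oxyl radical.

In the reactants H3 sits on C3 and O1 is bonded to N9 alone; in the products the former H3 sits on O1.

For the energies, the scale is gas-phase electronic energy, from the partners' complex.

The neural network potential OrbMol v2 supplied both energies and geometries. The potential approximates ωB97M-V/def2-TZVPD. A small network taught on like steps at the potential's target DFT level adjusted the electronic energies and left the geometries unchanged.

How high is the step? It shows a barrier that comes to 14.3 kcal/mol, and the blind forecast of 12.0 kcal/mol for the barrier was 2.3 kcal/mol too low. Just one starting arrangement and conformer of the partners was followed.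

The energy balance of the step is a reaction energy that comes to -6.0 kcal/mol from one end of the path to the other, where the products remain together as one complex.

Next come the bonds beside the reacting atoms. At C3 the structures give a C2-C3 length of 1.50 Å at the reactant end, a C2-C3 distance of 1.49 Å in the transition state and a C2-C3 distance of 1.41 Å in the path's last minimum. At O1 they give N9-O1 measuring 1.25 Å at the reactant end of the path, an N9-O1 distance of 1.32 Å at the saddle and an N9-O1 distance of 1.36 Å at the product end of the path.

Now to your second question, the two bonds to H3. The breaking bond shows C3-H3 measuring 1.10 Å at the path's start, then a C3-H3 distance of 1.26 Å in the transition state. The guess of 1.27 Å for C3-H3 turned out 0.01 Å too long.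

The forming bond has H3-O1 measuring 0.98 Å at the path's product end, set beside H3-O1 measuring 1.31 Å at the transition state. The forecast of 1.24 Å for H3-O1 came out 0.07 Å too short. Zero-point energy is not part of the electronic energies, and a hydrogen moves in this step. The drawing leaves out a hydrogen bond from a hydroxyl hydrogen that stays on its atom to a carbonyl oxygen (two bonds from N9), present at all three points. Not drawn is a hydrogen bond at the end, from the former H3 to a hydroxyl oxygen (two bonds from C3).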